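Cyanomethyl member: `N#CC[C:3]#[N+:2][S-:7].FC(F)(F)/[N:4]=[CH:9]/c1ccccc1>>N#CC[C:3]1=[N:2][S:7][C@H:9](c2ccccc2)[N:4]1C(F)(F)F`

Difluoromethyl member: `FC(F)[C:3]#[N+:2][S-:7].FC(F)(F)/[N:4]=[CH:9]/c1ccccc1>>FC(F)[C:3]1=[N:2][S:7][C@@H:9](c2ccccc2)[N:4]1C(F)(F)F`

One class holds both reactions shown: taken from left to right as drawn, either one is a 1,3-dipolar cycloaddition of a nitrile sulfide to an imine.

Same in both: the left-hand side holds two separate molecules, and one of them is the identical imine, with N4 double-bonded to C9, a trifluoromethyl group on N4, and a phenyl ring and a hydrogen on C9. The other molecule is a nitrile sulfide, the chain C3, N2, S7, with C3-N2 drawn triple, a formal plus on N2 and a formal minus on S7. The right-hand side of each is one neutral molecule holding a five-membered ring. Around that ring the atoms run C3, N2, S7, C9, N4, and back to C3.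

New on the right, in both members: C3-N4 and S7-C9, two bonds that the left-hand side does not have. Every pair of atoms bonded on the left stays bonded on the right. C3-N2 is triple on the left and double on the right, N4-C9 is double on the left and single on the right, and the formal charges on N2 and S7 are gone.

The one changed group hangs on C3. The cyanomethyl member has a methylene carbon there with a cyano group on it; the difluoromethyl member has a carbon there with two fluorines and a hydrogen. On the left-hand side that group is attached directly to C3, the carbon end of the nitrile sulfide; on the right-hand side it is attached directly to C3 as a ring carbon, between N2 and N4. On both sides it stands on an atom whose bonds change, and in the cyanomethyl member the cyano group sits one carbon away from C3.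

Both reaction energies are defined alike: the difference between the separate, relaxed molecules of the two sides, with the left-hand side subtracted; neither the kind of energy nor the level changes: each number is an electronic reaction energy at B3LYP-D3(BJ)/def2-SVP; the same structures, those optimised in the gas phase, are used in both media; lower means more negative or less positive, and a lower member is named only where the two differ by more than 1.0 kcal/mol.

For the reaction energy in the gas phase the calculation returns -41.1 kcal/mol for the cyanomethyl member and -40.4 kcal/mol for the difluoromethyl member, 0.7 kcal/mol from each other: no lower member is named.

The reaction energies in a conductor-like polarizable continuum model of acetonitrile are -35.9 kcal/mol (the cyanomethyl member) and -37.7 kcal/mol (the difluoromethyl member), so that the difluoromethyl member lies 1.8 kcal/mol lower.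

The difluoromethyl member's reaction energy less the cyanomethyl member's equals the energy of an exchange on paper, in which the difluoromethyl member's reaction runs forwards and the cyanomethyl member's backwards.

From the gas phase to the conductor-like model of acetonitrile, +5.2 kcal/mol is the shift of the cyanomethyl member's reaction energy and +2.7 kcal/mol that of the difluoromethyl member's: the difference goes from +0.7 kcal/mol to -1.8 kcal/mol, a change of 2.5 kcal/mol.

For this class the count runs over 67 pairs, which draw on 56 reactions: signs aside, the median is 2.6 kcal/mol for a reaction energy's shift and 1.8 kcal/mol for a difference's change, and 2.4 kcal/mol bounds the change in eight pairs out of ten; 51 pairs can be ranked in the gas phase, and in the conductor-like model of acetonitrile the ranking is unchanged in 48, reversed in 1 and lost, as too close, in 2; this pair is one of the pairs counted for the class.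

Looking ahead to the next pair of this class, the difference in the conductor-like model of acetonitrile can be put equal to the one in the gas phase, a rule that is off by 2.4 kcal/mol or less eight times out of ten; of the 51 ranked pairs the ranking survives in 48; a difference changes by 1.8 kcal/mol in the median, a reaction energy on its own shifts by 2.6 kcal/mol: more, though not twice as much; the counts compare one setting with the other and give no verdict on the continuum model.

Held against that rule, this pair's difference changes by 2.5 kcal/mol, outside the rule's 2.4 kcal/mol; in the gas phase no lower member can be named, while in the conductor-like model of acetonitrile the difluoromethyl member lies lower.

How often such an estimate holds was counted on some computed cases of the class; for further cases it may hold less often.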